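Which nitrogen of this azide ends up on which carbon of the alkene, and how high is the barrier each way?

Good question, and we can start from the drawing. In `Clc1ccccc1[N:5]=[N+:9]=[N-:3]` three nitrogens stand in a chain: N5 carries the aryl ring, N9 sits in the middle and N3 is the bare end. The ring has a chlorine on the carbon next to the one bearing N5. In `N#CC[CH:1]=[CH2:7]` the double bond joins C1 and C7. C1 carries a methylene group, and that methylene carries the cyano group; C7 is a bare methylene end. So one end of each molecule bears a substituent and the other end bears none.

Two ways of joining them open up. In the substituted carbon at substituted nitrogen path, `Clc1ccccc1[N:5]=[N+:9]=[N-:3].N#CC[CH:1]=[CH2:7]>>N#CC[C@@H:1]1[N:5](c2ccccc2Cl)[N:9]=[N:3][CH2:7]1`, N5-C1 forms and N3-C7 forms, giving `N#CC[C@H]1CN=NN1c1ccccc1Cl`. In the substituted carbon at terminal nitrogen path, `Clc1ccccc1[N:5]=[N+:9]=[N-:3].N#CC[CH:1]=[CH2:7]>>N#CC[C@@H:1]1[N:3]=[N:9][N:5](c2ccccc2Cl)[CH2:7]1`, N5-C7 forms and N3-C1 forms, giving `N#CC[C@H:1]1[CH2:7][N:5](c2ccccc2Cl)[N:9]=[N:3]1`. Either way two bonds form and a ring of five atoms closes, with N5, N9 and N3 all inside it. C1-C7 and N5-N9 drop to single bonds in both products. The two products differ in what stands beside C1: N5 with its aryl ring in one, N3 in the other.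

Before any number, here is what a forecaster expected from the structures alone. The forecaster reasoned that N5 would be the nucleophilic end of the azide and N3 the electrophilic end. It reasoned that C1 would be the more electron-rich and polarisable carbon (probably a mistake, as the terminal C7 should be the more electron-rich), and that C7 would carry the largest share of the alkene's filled orbital. The forecaster argued that these ends should pair up as N3 on C7 and N5 on C1. The cyano group was expected to pull toward the other pairing, and the ortho chlorine was expected to do the same. The forecaster judged that the electronic preference would outweigh both effects. The forecaster expected that the substituted carbon at substituted nitrogen path would have the lower barrier.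

The setting, unless another is named: electronic energy, ωB97M-V/def2-TZVP//B3LYP-D3(BJ)/def2-SVP, the gas phase, with a barrier measured from the separated molecules. The blind forecast that the substituted carbon at substituted nitrogen path would have the lower barrier does not hold: the barrier in electronic energy above the separated molecules at ωB97M-V/def2-TZVP//B3LYP-D3(BJ)/def2-SVP in the gas phase on the substituted carbon at substituted nitrogen path, 17.1 kcal/mol, and that on the substituted carbon at terminal nitrogen path, 16.9 kcal/mol, are about the same.

Now look inside the two transition states. The reacting atoms form a ring of five atoms on each path. The charges are IAO charges and the bond orders are of Wiberg's kind, in the IAO basis, at B3LYP-D3(BJ)/def2-SVP. How far have the new bonds come? N5-C1 has made 34% of its change in bond order at the transition state of the substituted carbon at substituted nitrogen path, and N3-C7 has made 42% of its change in bond order. N5-C7 has made 36% of its change in bond order at the transition state of the substituted carbon at terminal nitrogen path, and N3-C1 has made 39% of its change in bond order. The transition state is early in both paths.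

Set the two barriers side by side. The barrier in electronic energy above the separated molecules at ωB97M-V/def2-TZVP//B3LYP-D3(BJ)/def2-SVP in the gas phase of the substituted carbon at terminal nitrogen path and that of the substituted carbon at substituted nitrogen path lie 0.2 kcal/mol apart, which counts as about the same. The substituted carbon at terminal nitrogen path and the substituted carbon at substituted nitrogen path lie too close to name a winner.

What about the charges at the two transition states? At the bare end of the azide, the charge on N3 at the transition state of the substituted carbon at substituted nitrogen path, -0.13 e, is more positive than that at the transition state of the substituted carbon at terminal nitrogen path, -0.17 e. The aryl-bearing nitrogen appears as N5 with a charge of -0.19 e at the transition state of the substituted carbon at substituted nitrogen path, beside N5 with a charge of -0.17 e at the transition state of the substituted carbon at terminal nitrogen path. Among the alkene carbons, the calculation has C1 with a charge of -0.09 e at the transition state of the substituted carbon at substituted nitrogen path and C7 with a charge of -0.29 e. The other path has C7 with a charge of -0.25 e at the transition state of the substituted carbon at terminal nitrogen path and C1 with a charge of -0.14 e.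

The ring products come next: the reaction energy in electronic energy between the separate, relaxed molecules of the two sides at ωB97M-V/def2-TZVP//B3LYP-D3(BJ)/def2-SVP in the gas phase on the substituted carbon at substituted nitrogen path, -33.3 kcal/mol, and that on the substituted carbon at terminal nitrogen path, -32.8 kcal/mol, are about the same. One more comparison remains: the barrier in electronic energy above the separated molecules at B3LYP-D3(BJ)/def2-SVP in the gas phase on the substituted carbon at substituted nitrogen path, 11.2 kcal/mol, and that on the substituted carbon at terminal nitrogen path, 11.2 kcal/mol, are about the same.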